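`[CH2:7]=[N+:1]=[N-:8].CC(=O)O[CH:5]=[C:9](C)C>>CC(=O)O[C@@H:5]1[N:8]=[N:1][CH2:7][C:9]1(C)C`

`[CH2:7]=[N+:1]=[N-:8].COC(=O)[CH:5]=[C:9](C)C>>COC(=O)[C@H:5]1[N:8]=[N:1][CH2:7][C:9]1(C)C`

The pair shown is made of two reactions of a single class: each time, from left to right as drawn, a 1,3-dipolar cycloaddition of a diazo compound to an alkene.

The acetoxy member and the methoxycarbonyl member have the same diazo compound on the left-hand side, diazomethane, whose methylene carbon C7 is bound to N1, and N1 to the terminal nitrogen N8. Its partner in each is an alkene with the double bond C9-C5: C9 carries two methyl groups, C5 one hydrogen and the varied group. On the right-hand side stands one molecule, a five-membered ring running through C5, N8, N1, C7 and C9 and closing on C5, in which N1 and N8 are joined by a double bond and carry no formal charges. Two bonds are new on that side in both reactions: C7-C9 forms, and N8-C5 forms. C7-N1 drops to a single bond, and C9-C5 drops to a single bond. The one group that is changed stands on C5. In the acetoxy member it is the acetoxy group, bound to C5 through its ester oxygen; in the methoxycarbonyl member it is the methoxycarbonyl group, bound to C5 through its carbonyl carbon. On both sides, then, this group sits directly on an atom whose bonds change: on the alkene carbon on the left, on the ring carbon on the right.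

Lower means further towards the negative; at 1.0 kcal/mol or less apart, two reaction energies are too close to call; the same structures, those optimised at B3LYP-D3(BJ)/def2-SVP, are used at both levels; one definition serves both members: right-hand side less left-hand side, taken between the separate, relaxed molecules of the two sides; what is compared throughout is the electronic reaction energy in the gas phase. The acetoxy member's reaction energy at B3LYP-D3(BJ)/def2-SVP amounts to -30.5 kcal/mol, the methoxycarbonyl member's to -26.2 kcal/mol, so that the acetoxy member lies 4.3 kcal/mol lower. At B3LYP-D3(BJ)/def2-TZVP the acetoxy member shows a reaction energy of -26.4 kcal/mol, the methoxycarbonyl member one of -21.9 kcal/mol; the difference comes to 4.5 kcal/mol, and the lower value belongs to the acetoxy member. Subtracting the acetoxy member's reaction energy from the methoxycarbonyl member's gives the energy of a formal exchange: the methoxycarbonyl member's reaction forwards, the acetoxy member's backwards. On going from B3LYP-D3(BJ)/def2-SVP to B3LYP-D3(BJ)/def2-TZVP the reaction energy of the acetoxy member shifts by +4.1 kcal/mol, the one of the methoxycarbonyl member by +4.3 kcal/mol; with its sign, the difference is +4.3 kcal/mol before and +4.5 kcal/mol after the change, 0.2 kcal/mol apart. From 154 reactions of this class 134 pairs were formed and counted: this change of level shifts a reaction energy by 4.3 kcal/mol and the difference within a pair by 0.6 kcal/mol, median sizes; in eight pairs out of ten the difference changes by at most 1.1 kcal/mol; 94 pairs can be ranked at B3LYP-D3(BJ)/def2-SVP, and at B3LYP-D3(BJ)/def2-TZVP the ranking is unchanged in 82, reversed in none and lost, as too close, in 12; the pairs counted for the class include this pair. For a pair of the class that was not counted, the difference at B3LYP-D3(BJ)/def2-TZVP can be put equal to the one at B3LYP-D3(BJ)/def2-SVP, a rule that is off by 1.1 kcal/mol or less eight times out of ten; in 82 of the 94 ranked pairs the lower member stays the same; one reaction energy alone shifts by 4.3 kcal/mol in the median, at least double the 0.6 kcal/mol of a difference; the 1.1 kcal/mol reflects how the differences scatter, not how accurate either level is. This pair: a change of 0.2 kcal/mol in the difference, within the 1.1 kcal/mol that covers eight pairs in ten; the acetoxy member stays the lower member, at B3LYP-D3(BJ)/def2-SVP and at B3LYP-D3(BJ)/def2-TZVP.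

How often such an estimate holds was counted on some computed cases of the class; for further cases it may hold less often.

On the same geometries the more reliable ωB97M-V/def2-TZVP gives reaction energies of -37.5 kcal/mol for the acetoxy member and -33.2 kcal/mol for the methoxycarbonyl member.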